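The problem as it is set: acetaldehyde and an enol that carries an amino and a hydroxyl group on one alkene carbon join to a single product, `C[CH:2]=O.C[C:1](C)=[C:5](N)O>>C[C:2](=O)[C@:5](N)(O)[CH:1](C)C`. How high is the barrier, and how long are C1-H2, C5-C2 and C2-H2 at the transition state? The answer is wanted in the following convention. The RGD1 data set gives the saddle point and the energies: electronic energies at B3LYP-D3/TZVP in the gas phase, each side as the set optimised it, each molecule on its own. Ours, on the set's geometries, are the bond orders (Wiberg, IAO basis) and the IAO charges, at B3LYP-D3(BJ)/def2-SVP. The set assigned the saddle point to this reaction with a trained classifier, and it reports no path followed from it at a DFT level.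

What has to be known at the start is which bonds change. In the reactants H2 is bonded to the aldehyde carbon C2, and C1 and C5 share a double bond. In the product the former H2 is bonded to C1 and the acyl carbon C2 to C5. So C1-H2 forms, C5-C2 forms, C2-H2 breaks, and C5-C1 drops to a single bond. The four reacting atoms make a ring of four at the saddle point.

What would one say from the structures alone? The forecaster reasoned that adding a sigma bond to a double bond in so small a ring should be costly. It thought that the two heteroatom groups on C5 would push electron density onto C1 and would bring the cost down. The forecaster judged that this help would be partial, because the aldehyde hydrogen should be a poor acid. For the geometry, it expected H2 to stand close to C1, and it expected the two carbons to be well apart.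

How high, then, is the climb? The calculation gives a barrier above the separate reactants that comes to 41.2 kcal/mol. On that height: the blind forecast of 55.0 kcal/mol for the barrier lies 13.8 kcal/mol over the calculated value. What does the product side offer? The same energies give a reaction energy of -24.5 kcal/mol. The way back has a reverse barrier of 65.8 kcal/mol above the product.

Where do the atoms stand in the ring? The optimised saddle point shows lengths of 1.69 Å for C1-H2 and 1.67 Å for C5-C2 and 1.21 Å for C2-H2 at the transition state. For the hydrogen: the forecast of 1.35 Å for C1-H2 is 0.34 Å shorter than the calculated value. The forecast of 2.15 Å for C5-C2 is 0.48 Å longer than the calculated value. How far has each bond changed there? By the bond orders, C5-C2 has made 79% of its change in bond order, and C1-H2 has made 22% of its change in bond order.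

In short: a barrier of 41.2 kcal/mol above the separate reactants at B3LYP-D3/TZVP; C1-H2 at 1.69 Å and C5-C2 at 1.67 Å and C2-H2 at 1.21 Å at the transition state.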